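In `C[C:9]1=[C:4](c2ccoc2)[CH2:1][CH:7]=[CH:5][CH2:11]1>>C[c:9]1[c:4](-c2ccoc2)[cH:1][cH:7][cH:5][cH:11]1.[H][H]`, H1-H11 forms. H1-C1 and C11-H11 break. The step drawn here, read from left to right, is a loss of dihydrogen from a cyclohexa-1,4-diene to an arene. The reactant is a six-membered carbocycle with C4-C9 and C5-C7 as its drawn double bonds. C1 is joined to C4 and C7, and C11 is joined to C9 and C5, which places these two methylene carbons opposite each other in the ring. Each of them bears two hydrogens: H1 is one of the pair on C1, and H11 is one of the pair on C11. The hydrogen that remains on each carbon is its ring hydrogen in the arene. C4 bears a furyl group, attached through a carbon of the furan ring, and C9 bears a methyl group. C5 and C7 each carry one hydrogen. In the arene, C1-C4, C1-C7, C9-C11 and C11-C5, single in the reactant, gain double-bond character, and C4-C9 and C5-C7, double in the reactant, become arene ring bonds. Every barrier here is an electronic energy at B3LYP-D3(BJ)/def2-SVP; the structures are the gas-phase ones throughout, and a solvent model is laid on them in single-point calculations; a barrier is counted from the reactant at its lowest located minimum. The barrier of this step is 45.4 kcal/mol in the gas phase, 44.9 kcal/mol in a conductor-like polarizable continuum model of acetonitrile: a change of -0.5 kcal/mol. Looking at all 117 counted steps of this class, the median shift of the barrier is -0.3 kcal/mol; eight of ten lie between -0.5 kcal/mol and -0.1 kcal/mol; this step, itself counted, lies at the lower edge of that span. Should a further step of the class come up, the class's rule gives that step's barrier in the conductor-like model of acetonitrile as the one in the gas phase less 0.3 kcal/mol; the margin that goes with the estimate is 0.2 kcal/mol, the farthest that the span runs from its median; no error of a continuum model is in that margin, only the spread of the shift; at 0.2 kcal/mol the margin is over half of the median's 0.3 kcal/mol: the rule says which way the barrier shifts rather than how far. This step's barrier by the rule is 45.4 kcal/mol less 0.3 kcal/mol, which is 45.1 kcal/mol; computed in the conductor-like model of acetonitrile, the barrier is 44.9 kcal/mol, so that 0.2 kcal/mol lies between the two, inside the margin; without the 0.3 kcal/mol of the rule the gap is 0.5 kcal/mol.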